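Notes to self on the four-membered ring closure with loss of water. The forecaster could see the drawn structures, the list of bonds that change, the method and the medium; no energy and no geometry of the saddle point was available to it.

The whole step is `C/[CH:1]=N/C[C:2](=O)[OH:4]>>C[C:1]1=NC[C:2]1=O.[OH2:4]`. The reactant `C/[CH:1]=N/C[C:2](=O)[OH:4]` is an open chain. C1 is the imine carbon: it carries a methyl group and H1 and is doubly bonded to nitrogen. A methylene group joins that nitrogen to C2, the carbon of the carboxylic acid group, and O4 is the hydroxyl oxygen on C2. Between reactant and products, C2-C1 forms and O4-H1 forms, while C1-H1 breaks and C2-O4 breaks. The products are `C[C:1]1=NC[C:2]1=O`, a ring of four atoms, and water, `[OH2:4]`. At the transition state the reacting atoms C1, C2, O4 and H1 themselves make up a ring of four.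

Now the forecast. The forecaster reasoned that the small ring with its carbonyl group and its carbon-nitrogen double bond should lie high in energy compared with the open chain. It reasoned that the methyl group on C1 would give little help to a carbon that has to give up its hydrogen and bond to C2. The forecaster judged the nitrogen lone pair to be badly placed for assisting the attack. It thought that the hydroxyl group would leave poorly unless it received a proton, and that the proton would have to come from an unactivated bond between carbon and hydrogen. The forecaster pictured the hydrogen transfer across the closing ring as geometrically awkward and expected that to add to the cost. From all this it expected a very high barrier. The forecaster argued that a costly step to such a product should have a late transition state, and it expected both new bonds to be substantially made there.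

Next, the saddle point itself. Its geometry shows 2.28 Å for C2-C1 and 1.13 Å for O4-H1 and 1.58 Å for C1-H1 and 1.89 Å for C2-O4 at the transition state. A convention before reading anything further: by bond order is meant the Wiberg bond order in the IAO basis, by charge the IAO charge, at B3LYP-D3(BJ)/def2-SVP on the data set's geometries. On the two forming bonds, the bond order of O4-H1 at the transition state, 0.49, is larger than that of C2-C1, 0.22. On the two breaking bonds, the bond order of C2-O4 at the transition state, 0.41, is larger than that of C1-H1, 0.32. As shares of the change, C2-C1 has made 22% of its change in bond order at the transition state, and O4-H1 has made 55% of its change in bond order. For the breaking pair, C1-H1 has made 64% of its change in bond order, and C2-O4 has made 62% of its change in bond order. Averaged, the four forming and breaking bonds have made 51% of their change in bond order on average. The calculation also gives a synchronicity of 0.81 at the transition state. The charges at the reacting atoms come out as a charge of 0.47 e on C2 at the transition state and a charge of -0.60 e on O4.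

Now the energies, and the convention for them: barriers are counted from the reactant as the data set optimised it on its own; unless something else is named they are given in electronic energy, in the gas phase, at B3LYP-D3/TZVP. The energies are the RGD1 data set's own, at B3LYP-D3/TZVP; the set assigned the saddle point to this reaction with a trained classifier and reports no path followed from it at a DFT level; bond orders and charges are ours, at B3LYP-D3(BJ)/def2-SVP on the data set's geometries. For the forward direction the calculation gives a barrier of 84.6 kcal/mol in electronic energy at B3LYP-D3/TZVP in the gas phase (above the reactant as the data set optimised it on its own). Between the two sides it gives a reaction energy of 36.8 kcal/mol in electronic energy at B3LYP-D3/TZVP in the gas phase (between the molecules of the two sides, each as the data set optimised it on its own). For the way back it gives a reverse barrier of 47.8 kcal/mol in electronic energy at B3LYP-D3/TZVP in the gas phase (above the separate products, each as the data set optimised it on its own).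

Verdicts, item by item. On the height: the blind forecast of 72.0 kcal/mol for the barrier in electronic energy at B3LYP-D3/TZVP in the gas phase (above the reactant as the data set optimised it on its own) came out 12.6 kcal/mol too low. On the new carbon-carbon contact: the blind forecast of 1.85 Å for C2-C1 at the transition state came out 0.43 Å too short. On the new bond from oxygen to hydrogen: the forecast of 1.25 Å for O4-H1 came out 0.12 Å too long, which counts as a hit. On the position of the saddle point: the blind forecast that the transition state would be late does not hold: the saddle point is central.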